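The first thought on seeing `C[Si:4](C)(C)[C@@H:5]1[CH:9]=[CH:8][C:3](C(=O)C(F)(F)F)=[CH:7]1>>C[Si:4](C)(C)[C@H:9]1[CH:5]=[CH:7][C:3](C(=O)C(F)(F)F)=[CH:8]1` goes to the trimethylsilyl group and the ring carbon that carries it. As drawn, from left to right, this step is a [1,5]-sigmatropic shift of a silyl group around a cyclopentadiene ring.

What changes in the drawing? The five-membered ring holds C5, C7, C3, C8 and C9, and C5 and C9 are neighbours in it. Si4-C9 forms and Si4-C5 breaks. C9-C8 and C3-C7 each drop to a single bond, while C5-C7 and C8-C3 each rise to a double bond. The trifluoroacetyl group stays on C3 from one side of the arrow to the other.

What should the transition state look like? The forecaster pictured Si4 bridging C5 and C9, attached to each of them. The forecaster reasoned that C3 would keep the same position relative to the saturated carbon at both ends, and that the two ends would be equal in energy. The forecaster concluded that this symmetry would force a central transition state, with the two bonds to silicon equal in length.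

How long should those two bonds be? The forecaster reasoned that a bridged three-centre arrangement would stretch each of them beyond a normal silicon-carbon bond.

How high should the barrier be? The forecaster argued that large, polarizable silicon would tolerate a bridged geometry at small cost. It reasoned that the trifluoroacetyl group on C3 would help further, since the ring should gather negative charge at the transition state. The forecaster expected a barrier eased by both effects.

Now the geometry. In the calculation the path opens with an Si4-C5 distance of 1.96 Å at the reactant end of the path and closes with an Si4-C9 distance of 1.96 Å at the product end of the path. Between these two ends, the bond that breaks has an Si4-C5 distance of 2.23 Å at the transition state. The forecast of 2.30 Å for Si4-C5 is 0.07 Å longer than the calculated value and counts as a hit. Then comes the bond that forms, with an Si4-C9 distance of 2.24 Å. The forecast of 2.30 Å for Si4-C9 is 0.06 Å longer than the calculated value and counts as a hit.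

How far has each bond travelled at the saddle point? By bond order is meant the Wiberg bond order in the IAO basis, by charge the IAO charge, at B3LYP-D3(BJ)/def2-SVP. The optimised structure carries an Si4-C5 bond order of 0.36 at the transition state and an Si4-C9 bond order of 0.35. Si4-C5 has covered 52% of the way to its product bond order, and Si4-C9 has covered 47% of the way to its product bond order. On average the two forming and breaking bonds stand at 49% of their change in bond order, with a synchronicity of 0.95 at the transition state. The blind forecast that the transition state would be central holds: the transition state is central.

Does the motion of silicon come apart into separate phases? The path has a single stage, and along the path Si4-C5 and Si4-C9 change together.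

What does the ring do meanwhile? Its bonds show a C5-C7 bond order of 1.39 at the transition state and a C8-C3 bond order of 1.35. Beside these stand a C9-C8 bond order of 1.40 and a C3-C7 bond order of 1.35.

That leaves the height of the climb. Unless something else is named, an energy here is an electronic energy at ωB97M-V/def2-TZVP on geometries from B3LYP-D3(BJ)/def2-SVP in the gas phase, and a barrier is counted from the minimum at the reactant end of the path. On the geometries optimised at B3LYP-D3(BJ)/def2-SVP, the saddle point's and those of the minima on both sides, the barrier in electronic energy above the minimum at the reactant end of the path in the gas phase comes to 12.5 kcal/mol at B3LYP-D3(BJ)/def2-SVP, 13.6 kcal/mol at B3LYP/6-31G(d), 10.4 kcal/mol at M06-2X/def2-TZVP, 13.6 kcal/mol at ωB97X-D/6-311+G(d,p) and 11.6 kcal/mol at ωB97M-V/def2-TZVP. The blind forecast of 12.5 kcal/mol for the barrier in electronic energy above the minimum at the reactant end of the path at ωB97M-V/def2-TZVP//B3LYP-D3(BJ)/def2-SVP in the gas phase lies 0.9 kcal/mol over the calculated value and counts as a hit.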